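`CO[C:2](=[CH2:4])[CH-:6][N+:1](C)=[CH2:5]>>CO[C:2]1=[CH:6][N:1](C)[CH2:5][CH2:4]1`

`C[N+:1]([CH-:6][C:2](C1CCC1)=[CH2:4])=[CH2:5]>>C[N:1]1[CH:6]=[C:2](C2CCC2)[CH2:4][CH2:5]1`

The two reactions drawn here belong to one class: read from left to right, each is a 1,5-electrocyclisation of a C-vinyl azomethine ylide.

One swap separates the two structures: the methoxy member has a methoxy group on C2, and the cyclobutyl member has a cyclobutyl group there, attached through a ring carbon. The rest of the drawing is the same in both. Reading along the open chain of each reactant: C4 is a methylene end, double-bonded to C2. C2 is bonded to C6, which carries one hydrogen and the formal negative charge. C6 is bonded to N1, which carries a methyl group and the formal positive charge. N1 is double-bonded to C5, the second methylene end.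

For both members, the new bond is C5-C4, joining the two methylene ends and closing the ring. No bond breaks as drawn. C6-C2 rises to a double bond. N1-C5 drops to a single bond. C2-C4 drops to a single bond. Note for later: the swapped group sits on C2, which takes on no new partner but is directly next to C4, one end of the new bond. Each product is a neutral five-membered ring with one nitrogen, which bears a methyl group, and one carbon-carbon double bond. The methoxy or cyclobutyl group stays on a carbon of that double bond.

Which barrier is the lower is said only for gaps over 1.0 kcal/mol; the barriers are given in electronic energy, all of them at B3LYP-D3(BJ)/def2-SVP; one set of geometries, from the gas phase, serves both media; both members' barriers are counted from the reactant at its lowest located minimum.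

In the gas phase the barrier is 13.2 kcal/mol for the methoxy member and 10.3 kcal/mol for the cyclobutyl member, a gap of 2.9 kcal/mol with the cyclobutyl member as the lower.

In a conductor-like polarizable continuum model of toluene one finds a barrier of 12.9 kcal/mol for the methoxy member and of 10.6 kcal/mol for the cyclobutyl member, a gap of 2.3 kcal/mol with the cyclobutyl member as the lower.

Between the gas phase and the conductor-like model of toluene the two barriers move by -0.3 kcal/mol (the methoxy member) and +0.3 kcal/mol (the cyclobutyl member); the gap, the cyclobutyl member's barrier less the methoxy member's, goes from -2.9 kcal/mol to -2.3 kcal/mol: a move of 0.6 kcal/mol.

Over 141 counted pairs, made of 99 reactions of this class, barriers move by 0.2 kcal/mol in the median, gaps by 0.2 kcal/mol, each taken without its sign; in eight of ten pairs the gap moves by 0.5 kcal/mol at most; of the 72 pairs whose gap is called in the gas phase, the order in the conductor-like model of toluene is the same in 62, the reverse in none and too close to call in 10; this pair is one of those counted.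

When a further pair of the class is taken up, carry the gap over from the gas phase to the conductor-like model of toluene unchanged and allow 0.5 kcal/mol, which covers eight cases of ten; a single barrier moves no further here than a gap: 0.2 kcal/mol in the median against 0.2 kcal/mol; these numbers leave aside how near the continuum model comes to the truth.

For this pair the gap's move is 0.6 kcal/mol: beyond the 0.5 kcal/mol that covers eight cases of ten; the cyclobutyl member has the lower barrier in the gas phase and in the conductor-like model of toluene alike: the order holds.

How often such an estimate holds was counted on some computed cases of the class; for further cases it may hold less often.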